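Let us begin with what the forecaster has in front of it: the drawn structures and the list of bonds that change, and not one number from the calculation. We put the same drawing on the board: `CC1([N:7]2[C@H]3[C@@H]4[C@](CC([C@H]1C4)=O)(C)[C@]1(Nc4ccccc4[C@H]21)C3)C.N(C(=O)[CH2:1][Cl:5])C>>CNC(=O)[CH2:1][N@+:7]12[C@@H]3C[C@@]4(Nc5ccccc5[C@@H]41)[C@]1(C)CC(=O)[C@@H](C[C@H]31)C2(C)C.[Cl-:5]`. In the reactant, the ring nitrogen N7 carries three carbons and no hydrogen. C1 of the chloroacetamide carries Cl5 and sits next to the amide carbonyl. Between the two sides of the drawing, N7-C1 forms and C1-Cl5 breaks. What happens here is a halide displacement at carbon by a tertiary amine.

The forecaster reasoned that two neutral molecules give two charged products here. It argued that separating those charges should be costly. The forecaster judged N7 to be a poor nucleophile for a tertiary amine. The carbons flanking N7 were expected to raise the barrier and keep the forming bond somewhat long. The electrophile should help, though. The carbonyl next to C1 should favour backside attack, and the amide hydrogen might lean toward the departing chloride. The forecaster reasoned that this help should lower the electronic barrier noticeably. Joining two molecules should then add a free-energy cost on top. The forecaster thought that C1-Cl5 should be stretched at the saddle point, with chloride far out. N7-C1 was expected to be slightly long there.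

Now we turn to the calculation. A neural network potential named OrbMol v2 gave both energies and geometries. Gas-phase free energy (298 K, 1 atm, low modes after Grimme) is meant, counted from the isolated molecules, unless said otherwise.

Take the forming bond: the optimised structure has N7-C1 of length 2.00 Å at the saddle point. The guess of 2.02 Å for N7-C1 ended up 0.02 Å too long. Beside it we write N7-C1 measuring 1.51 Å in the path's last minimum.

The departing chloride comes next. We write up C1-Cl5 measuring 1.79 Å at the path's start, and next to it C1-Cl5 measuring 2.40 Å in the transition structure. The guess of 2.40 Å for C1-Cl5 was right to the printed digit.

Wiberg bond orders and charges are from GFN2-xTB. On the board go an N7-C1 bond order of 0.42 at the saddle and a C1-Cl5 bond order of 0.43. Around C1 we note an angle N7-C1-Cl5 of 165° at the transition state.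

That leaves the energy. The calculation arrives at a 42.5 kcal/mol barrier. The blind guess of 36.0 kcal/mol for the barrier came out 6.5 kcal/mol too low. One initial conformer underlies the barrier. The potential was fitted to ωB97M-V/def2-TZVPD.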